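Note to self, on this one step. In `C[C@@H:1]1[CH:5]=[C:2](c2ccccc2)[CH2:9][O:3][C:7]1=O>>C/[CH:1]=[CH:5]/[C:2](c1ccccc1)=[CH2:9].O=[C:7]=[O:3]` two bonds have to break, C1-C7 and C9-O3, and no bond forms between atoms that start out unbonded. The starting material `C[C@@H:1]1[CH:5]=[C:2](c2ccccc2)[CH2:9][O:3][C:7]1=O` is a six-membered ring, and walking round it gives C1, C5, C2, C9, O3, C7 and back to C1. Two molecules come out, the diene `C=C(/C=C/C)c1ccccc1` and carbon dioxide `O=C=O`. The step drawn here, read from left to right, is a retro-hetero-Diels-Alder loss of carbon dioxide from a 3,6-dihydro-2-pyranone to a diene.

Now the bookkeeping, atom by atom. C1-C7 breaks, which cuts the ring carbon C1 from the carbonyl carbon C7. C9-O3 breaks, which cuts the ring oxygen O3 from the methylene carbon C9. The atoms C7 and O3 leave as carbon dioxide: O3-C7 rises to a double bond, and C7 keeps its carbonyl oxygen, unlabelled in the drawing, ending with two double bonds to oxygen. The carbons C1, C5, C2 and C9 stay connected as a chain of four and become the diene. C1-C5 rises to a double bond, C2-C9 rises to a double bond, and C5-C2, the one carbon-carbon double bond of the starting ring, drops to a single bond. Six bonds change in all: two break, three rise to double bonds, one drops to a single bond.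

What sits on those atoms, as drawn. C1 bears a methyl group and one hydrogen, and it is the stereocentre of the starting material. It stands next to the carbonyl carbon C7. C5 bears one hydrogen. C2 bears the phenyl group, directly on the ring's alkene carbon, and the phenyl group stays on C2, an inner carbon of the diene. C9 bears two hydrogens and becomes the methylene end of the diene. At the other end of the diene the methyl group stays on C1, which is no longer a stereocentre, and the double bond C1-C5 is drawn as E. O3 carries nothing beyond its two ring bonds.

Energies are electronic, at B3LYP-D3(BJ)/def2-SVP in the gas phase, counted from the minimum at the reactant end of the path; how far a bond has come means the share made of its change in Wiberg bond order between the path's two ends. The barrier comes to 39.8 kcal/mol, the reaction energy to -1.5 kcal/mol. The saddle point in numbers: C1-C7 1.84 Å (bond order 0.55) and C9-O3 2.12 Å (bond order 0.31). At the saddle point the two breaking bonds have come 54% of their way on the mean; its class, 409 steps computed alike, has a median of 53%, with eight of ten from 50% to 56%: this step lies inside that span. Halved at the median of their reaction energies, -0.4 kcal/mol, these steps show a median of 53% at the saddle points of the half with the lower reaction energies and of 54% in the other half: within a point of each other: in this class the two halves do not part; this step is of the half with the lower reaction energies. Beside two other classes computed alike, from the most downhill on, each with its median reaction energy and the median of how far the bonds have come at its saddle points: a retro-Diels-Alder loss of dinitrogen from the bicyclic adduct of an azine and an alkene, 196 steps: -35.2 kcal/mol, 39%; a 1,3-dipolar cycloaddition of a sulfine (a thiocarbonyl oxide) to an alkene, 299 steps: -30.6 kcal/mol, 37%; this step's class, 409 steps: -0.4 kcal/mol, 53%. In 0 of every 100 steps of this step's class the bond that stands in C1-C7's place is further along at the saddle point than the one in C9-O3's, in 100 the other way round; in 0 the two are level or no call can be made; in this step C9-O3 is the further along. Eight of ten or more of the steps of this step's class keep within 3 points of its median; allow for as much on a next step of the class. At the more reliable ωB97M-V/def2-TZVP the median reaction energy for the 1,3-dipolar cycloaddition of a sulfine to an alkene would be about -27 kcal/mol in place of -30.6 kcal/mol.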